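Look at this step with me, and start with the atoms that carry the groups: `CCC[C:8]#[N+:9][N-:1][C:7](c1ccccc1)=[O:5]>>CCC[c:8]1[n:9][n:1][c:7](-c2ccccc2)[o:5]1`. What sits where on the left-hand side? C8 carries the propyl chain and is drawn with a triple bond to N9, which bears a formal plus charge. N9 is joined to N1, which bears a formal minus charge. N1 is joined to C7, and C7 carries the phenyl ring and a double bond to O5. Follow that chain and you have five atoms in a row, with C8 at one end and O5 at the other.

What must change? One bond forms, and the drawing shows none breaking: C8-O5 is the new bond. C8-N9 drops to a double bond, C7-O5 drops to a single bond, and N1-C7 rises to a double bond. The product is a five-membered ring of two carbons, two nitrogens and one oxygen, and it carries neither formal charge.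

The step drawn here, read from left to right, is a ring closure of an N-acyl nitrile imine to a 1,3,4-oxadiazole.

So what do you want to know? How high is the barrier, and from where do you count it? Does the number move when you change the method on the same geometries? Does a continuum around the molecule move it? And where does the step end?

Let us fix the ground rules for the numbers. Energies are given in electronic energy at ωB97M-V/def2-TZVP//B3LYP-D3(BJ)/def2-SVP in the gas phase, unless something else is named, and a barrier is counted from the reactant at its lowest located minimum.

How high, then, is the climb to the ring? The calculation gives a barrier in electronic energy above the reactant at its lowest located minimum at ωB97M-V/def2-TZVP//B3LYP-D3(BJ)/def2-SVP in the gas phase that comes to 5.7 kcal/mol.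

Now the starting point. One molecule reacts here, so there are no two partners to pull apart. The path still has a minimum of its own at its reactant end. Take that point as your zero and you get a barrier in electronic energy above the minimum at the reactant end of the path at ωB97M-V/def2-TZVP//B3LYP-D3(BJ)/def2-SVP in the gas phase that comes to 5.7 kcal/mol.

Next, keep the geometries and swap the method. What does the same saddle point give you? The barrier in electronic energy above the reactant at its lowest located minimum in the gas phase, always with the saddle point and the minima on both sides as optimised at B3LYP-D3(BJ)/def2-SVP, comes to 7.7 kcal/mol at B3LYP-D3(BJ)/def2-SVP, 8.7 kcal/mol at M06-2X/6-311+G(d,p), 6.9 kcal/mol at ωB97X-D/6-311+G(d,p) and 5.7 kcal/mol at ωB97M-V/def2-TZVP. Take the shifts one at a time. Set against B3LYP-D3(BJ)/def2-SVP, M06-2X/6-311+G(d,p)//B3LYP-D3(BJ)/def2-SVP moves the barrier, counted from the reactant at its lowest located minimum, by 1.0 kcal/mol, which counts as about the same, both in electronic energy in the gas phase. Set against B3LYP-D3(BJ)/def2-SVP, ωB97X-D/6-311+G(d,p)//B3LYP-D3(BJ)/def2-SVP moves the barrier, counted from the reactant at its lowest located minimum, by 0.8 kcal/mol, which counts as about the same, both in electronic energy in the gas phase.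

And the continuum? Here are the four cases, two for each solvent. Going from the gas phase to a conductor-like polarizable continuum model of acetonitrile at B3LYP-D3(BJ)/def2-SVP, in electronic energy, moves the barrier, counted from the reactant at its lowest located minimum, by 0.8 kcal/mol, which counts as about the same. Going from the gas phase to the SMD (solvation model based on density) continuum model of acetonitrile at B3LYP-D3(BJ)/def2-SVP, in electronic energy, moves the barrier, counted from the reactant at its lowest located minimum, by 0.8 kcal/mol, which counts as about the same. Going from the gas phase to a conductor-like polarizable continuum model of toluene at B3LYP-D3(BJ)/def2-SVP, in electronic energy, moves the barrier, counted from the reactant at its lowest located minimum, by 0.4 kcal/mol, which counts as about the same. Going from the gas phase to the SMD (solvation model based on density) continuum model of toluene at B3LYP-D3(BJ)/def2-SVP, in electronic energy, moves the barrier, counted from the reactant at its lowest located minimum, by 0.8 kcal/mol, which counts as about the same.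

Where does the step lead, then? The step shows a reaction energy in electronic energy between the minima at the two ends of the path at B3LYP-D3(BJ)/def2-SVP in the gas phase that comes to -29.6 kcal/mol. It ends with a reaction energy in electronic energy between the minima at the two ends of the path at ωB97M-V/def2-TZVP//B3LYP-D3(BJ)/def2-SVP in the gas phase that comes to -38.1 kcal/mol.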